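How far apart do two barriers stand when the same bonds change on both paths and only the shape of the reacting ring at the saddle point differs?

Start with the structure, `C/[CH:11]=[CH:4]/[CH2:6][O:5][c:1]1[cH:10][cH:7][c:8](-c2ncco2)[cH:12][cH:2]1`. It is an ether: O5 links C1 of a benzene ring to C6, the methylene end of a four-carbon chain. C6 is bonded to C4, C4 is double-bonded to C11, and C11 carries a methyl group. C10 is a ring carbon next to C1 and bears a hydrogen. Across the benzene ring from C1, an oxazole ring stands on C8.

The reaction as drawn is `C/[CH:11]=[CH:4]/[CH2:6][O:5][c:1]1[cH:10][cH:7][c:8](-c2ncco2)[cH:12][cH:2]1>>C[C@H:11]([CH:4]=[CH2:6])[C@H:10]1[C:1](=[O:5])[CH:2]=[CH:12][C:8](c2ncco2)=[CH:7]1`. C10-C11 forms and O5-C6 breaks. Other bonds change in the same step, as drawn: C1-O5 rises to a double bond, C6-C4 rises to a double bond, and C4-C11 drops to a single bond. In the ring, C10-C1 and C10-C7 each drop to a single bond, while C7-C8 and C12-C2 each rise to a double bond. C1 ends as a carbonyl carbon, and C10 holds the side chain and its hydrogen.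

Where, then, is the fork? Six atoms, C1, O5, C6, C4, C11 and C10, make up the ring in which the bonds form and break. On the chair path they lie at the saddle point roughly as in the chair form of cyclohexane, on the boat path roughly as in its boat form. The chair path leads to `[CH2:6]=[CH:4][C@@H:11](C)[C@@H:10]1[CH:7]=[C:8](c2ncco2)[CH:12]=[CH:2][C:1]1=[O:5]`, the boat path to `[CH2:6]=[CH:4][C@@H:11](C)[C@H:10]1[CH:7]=[C:8](c2ncco2)C=C[C:1]1=[O:5]`: the same connections, with the configuration at C10 drawn the opposite way.

Three things have to be known. Where on its path does each saddle point stand? How high is each barrier? And in what do the two saddle points differ?

Take the place on the path. The transition state is central in both paths.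

Now the heights. Energies are given in electronic energy at ωB97M-V/def2-TZVP//B3LYP-D3(BJ)/def2-SVP in the gas phase and a barrier is counted from the reactant at its lowest located minimum, unless something else is named. For the two paths, going from the chair path to the boat path raises the barrier in electronic energy above the reactant at its lowest located minimum at ωB97M-V/def2-TZVP//B3LYP-D3(BJ)/def2-SVP in the gas phase by 2.7 kcal/mol, from 40.4 kcal/mol to 43.1 kcal/mol. The chair path is favoured over the boat path, of the paths computed.

What, then, differs between the two saddle points? Bond progress is the first thing to ask about. By bond order is meant the Wiberg bond order in the IAO basis, by charge the IAO charge, at B3LYP-D3(BJ)/def2-SVP. On the chair path, which of C10-C11 and O5-C6 has come further? At the chair transition state, C10-C11 is less advanced than O5-C6. The same question goes to the boat path. At the boat transition state, O5-C6 is further along than C10-C11.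

How evenly do the two bonds change at each saddle point? The calculation finds that the synchronicity at the boat transition state, 0.60, is smaller than that at the chair transition state, 0.66.

Are the mean progress and the charges any different? The two paths are about the same in the mean share of their change in bond order that the two forming and breaking bonds have made, the charge on C10, the charge on O5, the charge on C6 and the charge on C11, all at the transition state.

Does a difference lie in the products? The reaction energy in electronic energy between the reactant and the product, each at its lowest located minimum at ωB97M-V/def2-TZVP//B3LYP-D3(BJ)/def2-SVP in the gas phase on the chair path, 11.7 kcal/mol, and that on the boat path, 11.5 kcal/mol, are about the same.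

One check remains: does the gap hang on the method behind the energies? The barrier in electronic energy above the reactant at its lowest located minimum at B3LYP-D3(BJ)/def2-SVP in the gas phase on the boat path, 36.0 kcal/mol, is higher than that on the chair path, 34.3 kcal/mol.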